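Trust nothing but the drawing to begin with: `O=c1o[c:7](C(F)(F)F)[cH:5][cH:1][cH:9]1.OC[C:2]#[CH:8]>>O=C1O[C@:7]2(C(F)(F)F)[CH:5]=[CH:1][C@H:9]1[C:2](CO)=[CH:8]2`. On the ring, C7 carries the trifluoromethyl group and the ring oxygen, while C9 carries a hydrogen and stands next to the ring carbonyl carbon. Between them lie C5 and C1, each with a hydrogen. On the alkyne, C2 carries the hydroxymethyl group and C8 a hydrogen. Two new bonds close, C9-C2 and C7-C8, and C1-C5 rises to a double bond, while C2-C8 drops from a triple to a double bond and C1-C9 and C5-C7 drop to single bonds. The step drawn here, read from left to right, is a Diels-Alder reaction of a 2-pyrone with an alkyne.

What should one make of these groups before any calculation? The forecaster reasoned that the carbonyl and the trifluoromethyl group would drain the diene at both ends. It argued that an alkyne with only a hydroxymethyl group should be a reluctant partner. It concluded that the barrier should exceed that of an activated diene with an alkene. The forecaster expected the carbonyl's pull at C9 to bring C9-C2 along before C7-C8. C7 should be the slower end, with the trifluoromethyl group and the ring oxygen both on it. The forecaster reasoned that neither partner would be polarised enough to carry a zwitterion or a diradical. It concluded that the path should run in one stage with a single saddle and no intermediate. The forecaster judged from that barrier and the energy to be released that the transition state should be central.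

Before any figure is trusted, its terms: what follows is electronic energy at B3LYP-D3(BJ)/def2-SVP in the gas phase wherever nothing else is named, with each barrier counted from the complex of the two partners. The charges are IAO charges and the bond orders are of Wiberg's kind, in the IAO basis.

How far apart do C9 and C2 stand, and C7 and C8, at a point on the way up? At 24% of the stretch of the path in which the bonds change the electronic energy at B3LYP-D3(BJ)/def2-SVP in the gas phase is 19.7 kcal/mol above the complex of the two partners, with C9-C2 at 2.50 Å (bond order 0.13), C7-C8 at 2.33 Å (0.18).

Where does the transition state lie? The transition state comes at 40% of the stretch of the path in which the bonds change. The blind forecast that the transition state would be central does not hold: the two forming bonds have made 33% of their change in bond order at the transition state, on average: by that measure (under 40% early, over 60% late) it is early; where it lies on the way, in per cent of the stretch, is another measure.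

How high is the pass between C9 and C2, C7 and C8? The calculation returns a 24.8 kcal/mol barrier in electronic energy above the complex of the two partners at ωB97M-V/def2-TZVP//B3LYP-D3(BJ)/def2-SVP in the gas phase. Next to it stands a 22.6 kcal/mol barrier in electronic energy above the complex of the two partners at B3LYP-D3(BJ)/def2-SVP in the gas phase. The blind forecast of 27.0 kcal/mol for the barrier in electronic energy above the complex of the two partners at B3LYP-D3(BJ)/def2-SVP in the gas phase lies 4.4 kcal/mol over the calculated value.

Does C9-C2 move before C7-C8? C9-C2 is half changed at 56% of the stretch of the path in which the bonds change, and C7-C8 is half changed at 48% of that stretch. The blind forecast that C9-C2 would change before C7-C8 along the path has the numbers leaning against it: they put C7-C8 ahead, though not by enough on every measure for a firm call. On the form of the path, the forecast that the path would run in one stage holds: along the path the bonds change in one stage.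

How close have C9 and C2, C7 and C8 come at the far side of the stretch? At 97% of the stretch of the path in which the bonds change the electronic energy at B3LYP-D3(BJ)/def2-SVP in the gas phase is 19.6 kcal/mol below the complex of the two partners, with C9-C2 at 1.67 Å (bond order 0.89), C7-C8 at 1.60 Å (0.94). The point at 97% of that stretch is not the path's end: its energy stands 15.4 kcal/mol above the minimum at the product end of the path. The calculation gives a reaction energy of -35.0 kcal/mol in electronic energy between the minima at the two ends of the path at B3LYP-D3(BJ)/def2-SVP in the gas phase.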